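The four-membered ring of `[H]/N=C1\C[CH2:1][C:5]1(C)[OH:3]` carries a methyl group and a hydroxyl group, O3 with H3, on C5, and C5 is also bonded to the ring carbon of the imine group. Beside C5 stands C1, a ring methylene, and the ring bond C1-C5 joins the two. The partner is carbon monoxide, `[C-:9]#[O+:4]`, with a formal negative charge on its carbon C9 and a formal positive charge on its oxygen O4.

In the product `[H]/N=C(\C[CH2:1][CH:9]=[O:4])[C:5](C)=[O:3]` the ring is gone. C1-C5 breaks and C1-C9 forms, O3-H3 breaks and C9-H3 forms, and C5-O3 rises to a double bond. C9 ends as the carbon of an aldehyde group, with O4 on it. All six bond changes belong to the same step, and its saddle point and the minima on both sides were optimised at B3LYP-D3(BJ)/def2-SVP in the gas phase. At that saddle point five of the named atoms, C1, C5, O3, H3 and C9, form a ring, and C9-O4, a bond that changes, lies outside it. Every other level here is a single point on those geometries.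

How high is the barrier of this one saddle point at each level, and how far does each single point lie from the geometry's own level? Unless something else is named, an energy here is an electronic energy at B3LYP-D3(BJ)/def2-SVP in the gas phase, and a barrier is counted from the separated molecules. For this step the calculation finds a barrier in electronic energy above the separated molecules at B3LYP-D3(BJ)/def2-SVP in the gas phase that comes to 49.1 kcal/mol. Among the single points stands a barrier in electronic energy above the separated molecules at B3LYP/def2-SVP//B3LYP-D3(BJ)/def2-SVP in the gas phase that comes to 53.5 kcal/mol. Next comes a barrier in electronic energy above the separated molecules at M06-2X/def2-TZVP//B3LYP-D3(BJ)/def2-SVP in the gas phase that comes to 61.5 kcal/mol. The remaining single point yields a barrier in electronic energy above the separated molecules at ωB97M-V/def2-TZVP//B3LYP-D3(BJ)/def2-SVP in the gas phase that comes to 63.2 kcal/mol.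

Now the shifts, taken in the same order. Set against B3LYP-D3(BJ)/def2-SVP, B3LYP/def2-SVP//B3LYP-D3(BJ)/def2-SVP raises the barrier, counted from the separated molecules, by 4.4 kcal/mol, both in electronic energy in the gas phase. For the second single point, set against B3LYP-D3(BJ)/def2-SVP, M06-2X/def2-TZVP//B3LYP-D3(BJ)/def2-SVP raises the barrier, counted from the separated molecules, by 12.4 kcal/mol, both in electronic energy in the gas phase. And for the third, set against B3LYP-D3(BJ)/def2-SVP, ωB97M-V/def2-TZVP//B3LYP-D3(BJ)/def2-SVP raises the barrier, counted from the separated molecules, by 14.0 kcal/mol, both in electronic energy in the gas phase.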